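How high is the barrier of `O=C(C(F)(F)F)/[CH:1]=[S+:7]/[O-:3].COC(=O)C[C:2]#[CH:5]>>COC(=O)C[C:2]1=[CH:5][O:3][S:7][C@@H:1]1C(=O)C(F)(F)F`, and how much does that number depend on the level of theory?

Let us begin with the bonds. Two bonds have to be made, C1-C2 and O3-C5, and none has to be broken outright as drawn. C1 carries one hydrogen and a carbonyl group bearing the trifluoromethyl group, and it is doubly bonded to S7, which holds O3. In the other molecule, C5 is the terminal carbon of the triple bond, and C2 carries the methylene group that leads to the methyl ester. C1-S7 drops to a single bond. C2-C5, a triple bond on the left, stands as a double bond on the right. The two new bonds close a ring of five atoms: C1, C2, C5, O3 and S7.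

As drawn, from left to right, this step is a 1,3-dipolar cycloaddition of a sulfine (a thiocarbonyl oxide) to an alkyne. This sulfine has two forms, and this step starts from the one with the larger group on carbon across from the oxygen; its barrier and reaction energy count from that form alone.

The saddle point and the minima on both sides were optimised at B3LYP-D3(BJ)/def2-SVP. At the saddle point the reacting atoms form a ring of five atoms. Every other level is a single point on those same structures. That leaves three open questions for us. What barrier belongs to the level of the geometry? What barrier does each single point give? And how large is the gap between each of those and the level of the geometry?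

The setting, unless another is named: electronic energy, B3LYP-D3(BJ)/def2-SVP, the gas phase, with a barrier measured from the separated molecules. Take the level of the geometry to start with, where the calculation gives a 7.4 kcal/mol barrier in electronic energy above the separated molecules at B3LYP-D3(BJ)/def2-SVP in the gas phase. The first single point yields a 17.8 kcal/mol barrier in electronic energy above the separated molecules at B3LYP/6-31G(d)//B3LYP-D3(BJ)/def2-SVP in the gas phase. Keeping that functional name and changing the basis set, the second single point yields an 18.1 kcal/mol barrier in electronic energy above the separated molecules at B3LYP/def2-SVP//B3LYP-D3(BJ)/def2-SVP in the gas phase. Now a second functional name enters, and the third single point carries a 7.5 kcal/mol barrier in electronic energy above the separated molecules at PBE0-D3(BJ)/def2-SVP//B3LYP-D3(BJ)/def2-SVP in the gas phase. The fourth, with another basis set, carries a 17.1 kcal/mol barrier in electronic energy above the separated molecules at PBE0-D3(BJ)/def2-TZVP//B3LYP-D3(BJ)/def2-SVP in the gas phase.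

Now the reaction energies, in the same order of levels. The level of the geometry gives a -67.5 kcal/mol reaction energy in electronic energy between the separate, relaxed molecules of the two sides at B3LYP-D3(BJ)/def2-SVP in the gas phase. The first single point gives a -55.6 kcal/mol reaction energy in electronic energy between the separate, relaxed molecules of the two sides at B3LYP/6-31G(d)//B3LYP-D3(BJ)/def2-SVP in the gas phase. The second brings a -57.1 kcal/mol reaction energy in electronic energy between the separate, relaxed molecules of the two sides at B3LYP/def2-SVP//B3LYP-D3(BJ)/def2-SVP in the gas phase. The third brings a -74.4 kcal/mol reaction energy in electronic energy between the separate, relaxed molecules of the two sides at PBE0-D3(BJ)/def2-SVP//B3LYP-D3(BJ)/def2-SVP in the gas phase. The fourth comes out with a -56.0 kcal/mol reaction energy in electronic energy between the separate, relaxed molecules of the two sides at PBE0-D3(BJ)/def2-TZVP//B3LYP-D3(BJ)/def2-SVP in the gas phase.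

That brings us back to your question: how large is each gap in the barrier, counted against the level of the geometry? For the first single point, going from B3LYP-D3(BJ)/def2-SVP to B3LYP/6-31G(d)//B3LYP-D3(BJ)/def2-SVP, in electronic energy in the gas phase, raises the barrier, counted from the separated molecules, by 10.4 kcal/mol. For the second, going from B3LYP-D3(BJ)/def2-SVP to B3LYP/def2-SVP//B3LYP-D3(BJ)/def2-SVP, in electronic energy in the gas phase, raises the barrier, counted from the separated molecules, by 10.7 kcal/mol. For the third, going from B3LYP-D3(BJ)/def2-SVP to PBE0-D3(BJ)/def2-SVP//B3LYP-D3(BJ)/def2-SVP, in electronic energy in the gas phase, moves the barrier, counted from the separated molecules, by 0.1 kcal/mol: the two values count as about the same. For the fourth, going from B3LYP-D3(BJ)/def2-SVP to PBE0-D3(BJ)/def2-TZVP//B3LYP-D3(BJ)/def2-SVP, in electronic energy in the gas phase, raises the barrier, counted from the separated molecules, by 9.7 kcal/mol.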